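All four paths start from the same two molecules, the diene `CC(=O)O/[CH:5]=[CH:7]\[CH:9]=[CH2:8]` and the aldehyde `c1coc([CH:3]=[O:6])n1`, and all four end in a six-membered ring holding one oxygen atom. The acetoxy group stands on C5 of the diene, and the oxazole ring stands on C3 of the aldehyde. The carbon-oxygen double bond C3-O6 adds across the diene ends C5 and C8, as drawn here for one of the paths: `CC(=O)O/[CH:5]=[CH:7]\[CH:9]=[CH2:8].c1coc([CH:3]=[O:6])n1>>CC(=O)O[C@@H:5]1[CH:7]=[CH:9][CH2:8][C@H:3](c2ncco2)[O:6]1`. In every path C7-C9 rises to a double bond, while C3-O6, C5-C7 and C8-C9 drop to single bonds.

Two bonds form in each path, and the fork lies in which two. The meta paths join C8 to C3 and C5 to O6, with C8-C3 and C5-O6 as the new bonds. The ortho paths join C5 to C3 and C8 to O6, with C5-C3 and C8-O6 as the new bonds. Each pair of bonds goes by two names, endo and exo, and in all four transition states the reacting atoms form a ring of six atoms. The exo meta path leads to `CC(=O)O[C@@H:5]1[CH:7]=[CH:9][CH2:8][C@H:3](c2ncco2)[O:6]1`, the endo ortho path to `CC(=O)O[C@@H:5]1[CH:7]=[CH:9][CH2:8][O:6][C@H:3]1c1ncco1`, the endo meta path to `CC(=O)O[C@@H:5]1[CH:7]=[CH:9][CH2:8][C@@H:3](c2ncco2)[O:6]1` and the exo ortho path to `CC(=O)O[C@@H:5]1[CH:7]=[CH:9][CH2:8][O:6][C@@H:3]1c1ncco1`. Within each pair of bonds, the two products differ in the configuration at C3. What does each path look like at its transition state? How high is each barrier, and what goes with it?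

For the transition states, the bond orders are of Wiberg's kind, in the IAO basis and the charges are IAO charges, at B3LYP-D3(BJ)/def2-SVP. The new bonds come in turn. C8-C3 stands at 45% of its change in bond order at the transition state of the exo meta path, and C5-O6 stands at 36% of its change in bond order. For the ortho pair, C5-C3 stands at 44% of its change in bond order at the transition state of the endo ortho path, and C8-O6 stands at 46% of its change in bond order. Back in the meta pair, C8-C3 stands at 45% of its change in bond order at the transition state of the endo meta path, and C5-O6 stands at 38% of its change in bond order. In the ortho pair once more, C5-C3 stands at 40% of its change in bond order at the transition state of the exo ortho path, and C8-O6 stands at 48% of its change in bond order. How do the four saddle points stand on their paths? The transition state is central in all four paths.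

Now the barriers. What follows is electronic energy at ωB97M-V/def2-TZVP on geometries from B3LYP-D3(BJ)/def2-SVP in the gas phase, with each barrier counted from the separated molecules, wherever nothing else is named. The four transition states stand, in rising order of the barrier in electronic energy above the separated molecules at ωB97M-V/def2-TZVP//B3LYP-D3(BJ)/def2-SVP in the gas phase: the exo meta path, 22.3 kcal/mol, and the endo meta path, 22.9 kcal/mol, about the same; the endo ortho path, 26.4 kcal/mol; the exo ortho path, 27.6 kcal/mol. Within the meta pair, the barrier in electronic energy above the separated molecules at ωB97M-V/def2-TZVP//B3LYP-D3(BJ)/def2-SVP in the gas phase of the exo meta path and that of the endo meta path lie 0.6 kcal/mol apart, which counts as about the same. On that pair, the exo meta path and the endo meta path lie too close to name a winner. Across the two pairs of bonds, the barrier in electronic energy above the separated molecules at ωB97M-V/def2-TZVP//B3LYP-D3(BJ)/def2-SVP in the gas phase of the endo ortho path lies 4.1 kcal/mol above that of the exo meta path. The other ortho path enters in the same way: the barrier in electronic energy above the separated molecules at ωB97M-V/def2-TZVP//B3LYP-D3(BJ)/def2-SVP in the gas phase of the exo ortho path lies 5.3 kcal/mol above that of the exo meta path.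

What charges do the reacting atoms carry at these four saddle points? The reacting carbons carry -0.30 e on C8 at the transition state of the exo meta path, 0.20 e on C5 and 0.13 e on C3. In the ortho pair they carry -0.12 e on C8 at the transition state of the endo ortho path, 0.04 e on C5 and 0.11 e on C3. Those of the remaining meta path carry -0.29 e on C8 at the transition state of the endo meta path, 0.20 e on C5 and 0.13 e on C3. Those of the remaining ortho path carry -0.11 e on C8 at the transition state of the exo ortho path, 0.03 e on C5 and 0.11 e on C3. The aldehyde oxygen comes next: in rising order of the charge on O6 at the transition state: the endo meta path, -0.45 e, and the exo meta path, -0.44 e, about the same; the endo ortho path, -0.41 e, and the exo ortho path, -0.40 e, about the same. Does the charge on O6 at the transition state go along with the barrier here?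

Among the four paths, in every pair that differs in both, the lower barrier in electronic energy above the separated molecules at ωB97M-V/def2-TZVP//B3LYP-D3(BJ)/def2-SVP in the gas phase goes with the more negative charge on O6 at the transition state; in one further pair the barrier differs though that charge does not.

Now the reaction energies. The four products stand, in rising order of the reaction energy in electronic energy between the separate, relaxed molecules of the two sides at ωB97M-V/def2-TZVP//B3LYP-D3(BJ)/def2-SVP in the gas phase: the endo meta path, -33.5 kcal/mol, and the exo meta path, -33.1 kcal/mol, about the same; the endo ortho path, -27.8 kcal/mol; the exo ortho path, -26.6 kcal/mol. Does the reaction energy go along with the barrier here?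

Among the four paths, in every pair that differs in both, the lower barrier in electronic energy above the separated molecules at ωB97M-V/def2-TZVP//B3LYP-D3(BJ)/def2-SVP in the gas phase goes with the lower reaction energy between the separate, relaxed molecules of the two sides.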